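What could the forecaster see, and what was hidden? It could see the two drawn structures, `[H]/[N:5]=[C:8](N)\[CH:7]=[C:4](\[NH2:2])[N:1](C)N` and `C[N:1](N)[NH:5]/[C:8](N)=[CH:7]\[C-:4]=[NH2+:2]`, together with the bonds that change. It had no length, no bond order and no energy from any calculation.

What do the drawings say by themselves? N1 bears a methyl group and an amino group, and in the reactant it is bonded to C4. C4 also bears the amino nitrogen N2 and is joined to C7, which is joined to C8. C8 bears an amino group of its own and the imine nitrogen N5. In the product N1 is attached to N5, and C4 is drawn with a negative formal charge next to a positively charged N2. N1-N5 forms and N1-C4 breaks. The reacting atoms form a ring of five atoms at the transition state.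

How did the reasoning run from there? The forecaster reasoned that a carbon-nitrogen bond is given up for an intrinsically weaker nitrogen-nitrogen bond. It reasoned that the product separates charge with nothing but the amino groups to support it, so the step should be strongly uphill. From this the forecaster inferred that the transition state would be late. It expected the new nitrogen-nitrogen bond to be substantially made there and the old carbon-nitrogen bond to be largely broken. The forecaster thought that overlap in the constrained ring would be poor, so the barrier should cost a great deal.

What has to be known before anything else? Where the migrating nitrogen stands at the saddle point. In the optimised structures the reference is N1-N5 measuring 1.40 Å at the product end of the path, and the saddle point itself has N1-N5 measuring 1.71 Å at the transition state. On that distance, the forecast of 1.85 Å for N1-N5 came out 0.14 Å too long, which counts as a hit.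

And the bond that N1 is leaving? It starts as N1-C4 measuring 1.39 Å at the reactant end of the path. The saddle point geometry shows N1-C4 measuring 1.54 Å at the transition state. The forecast of 2.05 Å for N1-C4 came out 0.51 Å too long.

Lengths are one measure; how much bonding is there? A convention is needed for that: the bond orders are of Wiberg's kind, in the IAO basis and the charges are IAO charges, at B3LYP-D3(BJ)/def2-SVP. The analysis finds N1-N5 with a bond order of 0.69 at the transition state and N1-C4 with a bond order of 0.90. Set against the product values, N1-N5 has covered 68% of the way to its product bond order, while N1-C4 has covered 20% of the way to its product bond order. As to the sequence, at the transition state, N1-N5 is further along than N1-C4. The same analysis yields a synchronicity of 0.46 at the transition state.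

What of the chain between the two ends? There the computed structure has C4-N2 with a bond order of 1.12 at the transition state, C8-N5 with a bond order of 1.12 and C8-C7 with a bond order of 1.51.

Where does the charge go? The migrating nitrogen carries -0.10 e on N1 at the reactant end of the path and 0.14 e on N1 at the transition state. The carbon it is bonded to in the reactant carries 0.22 e on C4 at the reactant end of the path and -0.11 e on C4 at the transition state. The receiving nitrogen carries -0.56 e on N5 at the reactant end of the path and -0.35 e on N5 at the transition state.

How far along the path does the saddle point lie, then? By bond order, on average the two forming and breaking bonds stand at 44% of their change in bond order. Regarding the position, the blind forecast that the transition state would be late does not hold: the transition state is central.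

That leaves the energies, and they need a convention too: unless something else is named, an energy here is an electronic energy at ωB97M-V/def2-TZVP on geometries from B3LYP-D3(BJ)/def2-SVP in the gas phase, and a barrier is counted from the minimum at the reactant end of the path. What separates the two minima? The calculation finds a reaction energy in electronic energy between the minima at the two ends of the path at ωB97M-V/def2-TZVP//B3LYP-D3(BJ)/def2-SVP in the gas phase that comes to 50.0 kcal/mol. How high is the saddle point? The climb comes out as a barrier of 83.2 kcal/mol in electronic energy above the minimum at the reactant end of the path at ωB97M-V/def2-TZVP//B3LYP-D3(BJ)/def2-SVP in the gas phase. Against this value, the blind forecast of 48.0 kcal/mol for the barrier in electronic energy above the minimum at the reactant end of the path at ωB97M-V/def2-TZVP//B3LYP-D3(BJ)/def2-SVP in the gas phase came out 35.2 kcal/mol too low.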